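I start with what the forecaster could see. It had the two drawn structures, the list of bonds that change, the level, the medium and the question. It had no number of the calculation. I put myself in the same seat before I look further.

The whole step is `N[CH:6](N)[NH2:9].N=C=[C:5]=[NH:3]>>N[C:6](N)=[NH:9].N=C=[CH:5][NH2:3]`. To fix the names, partner A is `N[CH:6](N)[NH2:9]`, which bears C6, H6, H9 and N9, and partner B is `N=C=[C:5]=[NH:3]`, which bears N3 and C5. I read the drawing atom by atom. C6 carries three nitrogen atoms and the hydrogen H6. N9 is one of those nitrogens and carries H9. In the other molecule C5 is doubly bonded to N3 and to the next carbon of the chain. Four bonds to hydrogen change. C6-H6 breaks. N9-H9 breaks. C5-H6 forms. N3-H9 forms. C6, H6, C5, N3, H9 and N9 close a ring of six atoms at the saddle point. The products are `N=C(N)N` and `N=C=CN`.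

Now the forecast. The forecaster pictured two hydrogens moving through that ring in opposite polar senses. It reasoned that H6 should leave as something like a hydride and H9 as something like a proton. The forecaster thought that a carbon with three amino groups would give up its hydrogen easily. It reasoned that C5 would take that hydrogen readily and that N3 would accept the other one. The forecaster expected a clearly exothermic step, on the mistaken premise that a conjugated product would replace a cumulated chain (that chain in fact becomes a ketenimine, which is still cumulated). From that it inferred that the transition state should be early. C6-H6 should then be stretched only moderately, and C5-H6 should still be the longer of the two contacts to H6. The forecaster argued that the barrier would be kept down by the character of the donor carbon and by the absence of charge build-up. It also reasoned that the barrier should stay appreciable because two bonds break in one go.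

Now the calculation, item by item. I begin with geometry, at H6. On the side it leaves, the calculation gives C6-H6 at 1.11 Å at the reactant end of the path. At the saddle point it gives C6-H6 at 1.38 Å at the transition state. On this length: the forecast of 1.32 Å for C6-H6 was 0.06 Å too short, which counts as a hit.

Next, the side where H6 arrives. The calculation gives C5-H6 at 1.34 Å, and the path ends with C5-H6 at 1.10 Å at the product end of the path. On this length: the blind forecast of 1.42 Å for C5-H6 at the transition state was 0.08 Å too long, which counts as a hit.

Then H9. The saddle point has N9-H9 at 1.06 Å and N3-H9 at 1.75 Å. I note these and move on.

How far has each bond come? I need a measure for that: charges are IAO charges and bond orders are Wiberg bond orders in the IAO basis, at B3LYP-D3(BJ)/def2-SVP. By this measure, C6-H6 has covered 51% of the way to its product bond order at the transition state, and C5-H6 has covered 48% of the way to its product bond order. For the other hydrogen, N9-H9 has covered 18% of the way to its product bond order, and N3-H9 has covered 16% of the way to its product bond order. Across the two hydrogens, C6-H6 is further along than N9-H9 at the transition state, and at the transition state, C5-H6 is further along than N3-H9. As for the course of the path, along the path the bonds change in one stage. Over the whole set, on average the four forming and breaking bonds stand at 33% of their change in bond order at the transition state. On the position of the saddle point: the blind forecast that the transition state would be early holds: the transition state is early.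

Where does charge go on the way up? The calculation says that partner A has given up 0.38 e of charge at the transition state. The forecaster's guess that no charge would build up does not hold. On the orbital side, the gap from the HOMO of partner A to the LUMO of partner B at B3LYP-D3(BJ)/def2-SVP, 3.6 eV, is smaller than the gap from the HOMO of partner B to the LUMO of partner A at B3LYP-D3(BJ)/def2-SVP, 7.2 eV.

Now I need energies, and a convention for them: what follows is electronic energy at ωB97M-V/def2-TZVP on geometries from B3LYP-D3(BJ)/def2-SVP in the gas phase wherever nothing else is named, with each barrier counted from the complex of the two partners. From end to end the calculation gives a -39.0 kcal/mol reaction energy in electronic energy between the minima at the two ends of the path at ωB97M-V/def2-TZVP//B3LYP-D3(BJ)/def2-SVP in the gas phase.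

What does bending the partners cost? The calculation says that the electronic distortion energy of partner A at B3LYP-D3(BJ)/def2-SVP in the gas phase, 27.8 kcal/mol, is larger than that of partner B, 13.5 kcal/mol. Against this stands an electronic interaction energy of -27.0 kcal/mol between the two distorted partners at the transition state at B3LYP-D3(BJ)/def2-SVP in the gas phase.

The height remains. The calculation gives a barrier of 29.5 kcal/mol in electronic energy above the complex of the two partners at M06-2X/def2-TZVP//B3LYP-D3(BJ)/def2-SVP in the gas phase. It also gives a barrier of 29.8 kcal/mol in electronic energy above the complex of the two partners at ωB97M-V/def2-TZVP//B3LYP-D3(BJ)/def2-SVP in the gas phase. On the barrier: the blind forecast of 24.0 kcal/mol for the barrier in electronic energy above the complex of the two partners at ωB97M-V/def2-TZVP//B3LYP-D3(BJ)/def2-SVP in the gas phase was 5.8 kcal/mol too low.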